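`FC(F)(F)[C:4]1=[C:2](C(F)(F)F)[C@@H:7]2O[C@H:3]1[CH:6]=[CH:5]2>>FC(F)(F)[C:4]#[C:2]C(F)(F)F.o1[cH:7][cH:5][cH:6][cH:3]1`

`FC(F)(F)[C:4]1=[C:2](C(F)(F)F)[C@@:7]2(C3CC3)O[C@@H:3]1[CH:6]=[CH:5]2>>FC(F)(F)[C:4]#[C:2]C(F)(F)F.C1CC1[c:7]1o[cH:3][cH:6][cH:5]1`

Read from left to right, both reactions drawn here are of one class: each is a retro-Diels-Alder loss of an alkyne from a 7-oxanorbornadiene to a furan.

Same in the hydrogen member and the cyclopropyl member: the bicyclic core and the bonds that change in it. The core is a six-membered carbon ring, running C2, C4, C3, C6, C5, C7, with an oxygen bridging C3 and C7. It has two double bonds: C4-C2, with a trifluoromethyl group on each of its carbons, and C5-C6 on the opposite side of the ring. C3 carries a hydrogen in both members.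

Two bonds break, C7-C2 and C3-C4, and no bond forms between atoms that were unbonded. The rest is a change of bond type in the drawing. C4-C2 is double in the reactant and triple in the alkyne. C5-C6 drops to a single bond. C7-C5 and C6-C3 each rise to a double bond. The oxygen keeps its bonds to C3 and C7, and the five-membered ring through the oxygen, C7, C5, C6 and C3 stays closed and becomes the furan.

The one change is the group on C7: a hydrogen in the hydrogen member, a three-membered cyclopropyl ring joined through one of its carbons in the cyclopropyl member. That group sits directly on a reacting atom, one that loses a bond. None of the bonds inside the cyclopropyl ring breaks.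

Both members release the same alkyne, made of C4, C2 and their trifluoromethyl groups. The hydrogen member leaves unsubstituted furan. The cyclopropyl member leaves a furan with the cyclopropyl group on C7, a ring carbon next to the oxygen.

A barrier means, for both members, the height above the reactant at its lowest located minimum; all barriers here are electronic energies from one level, B3LYP-D3(BJ)/def2-SVP; both media are asked on one set of geometries, optimised in the gas phase; no lower barrier is named where the two lie within 1.0 kcal/mol.

The hydrogen member's barrier stands at 32.3 kcal/mol and the cyclopropyl member's at 31.1 kcal/mol in the gas phase; the cyclopropyl member's is the lower by 1.2 kcal/mol.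

For the hydrogen member the barrier in a conductor-like polarizable continuum model of acetonitrile is 32.8 kcal/mol, for the cyclopropyl member it is 31.1 kcal/mol; the cyclopropyl member's is the lower by 1.7 kcal/mol.

With the change of medium the hydrogen member's barrier moves by +0.5 kcal/mol and the cyclopropyl member's by 0.0 kcal/mol; the gap, the cyclopropyl member's barrier less the hydrogen member's, goes from -1.2 kcal/mol to -1.7 kcal/mol: a move of 0.5 kcal/mol.

Across 202 counted pairs of 157 reactions in this class, the same change of medium moves a barrier by 0.2 kcal/mol in the median and a pair's gap by 0.3 kcal/mol, sizes without sign; eight of ten gaps move by 0.5 kcal/mol or less; where the gap is called in the gas phase, in 95 pairs, the order holds in the conductor-like model of acetonitrile in 90, turns in none and is too close to call in 5; this pair is among those counted.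

When a further pair of the class is taken up, take the gap in the gas phase as the estimate of the gap in the conductor-like model of acetonitrile, usually to within 0.5 kcal/mol; against a gap's 0.3 kcal/mol, a barrier's own median move is 0.2 kcal/mol: no more; these numbers leave aside how near the continuum model comes to the truth.

This pair's gap moves by 0.5 kcal/mol, within the 0.5 kcal/mol that eight of ten keep; the order of the two holds, with the cyclopropyl member the lower in the gas phase as in the conductor-like model of acetonitrile.

How often such an estimate holds was counted on some computed cases of the class; for further cases it may hold less often.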